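Each reactant is a four-membered ring ketone that carries a trimethylsilyl group on its one saturated ring carbon. In the labelled drawing `C[Si](C)(C)[C@H:7]1[C:1](=O)[CH:6]=[C:3]1c1ncco1`, C1 is the carbonyl carbon, C7 bears the silyl group, and C6 and C3 share the ring double bond. C1-C7 breaks, C3-C7 rises to a double bond, C6-C3 drops to a single bond and C1-C6 rises to a double bond.

What differs between the two reactants? Just the group on C3: an oxazol-2-yl ring in `C[Si](C)(C)[C@H:7]1[C:1](=O)[CH:6]=[C:3]1c1ncco1` and a difluoromethyl group in `C[Si](C)(C)[C@@H:7]1[C:1](=O)[CH:6]=[C:3]1C(F)F`. C3 is bonded directly to C7, one end of the breaking bond, and it keeps both its ring bonds.

What should this one group do to the opening? The forecaster reasoned that the group on C3 would act through conjugation with the reorganizing pi system. It expected the oxazol-2-yl ring to overlap with that system as the four-carbon array flattens. That overlap should help the transition state more than the reactant. The difluoromethyl group would offer no pi system for such overlap. The forecaster expected the oxazol-2-yl member to have the lower barrier, and it reasoned that the remote position of the group would limit the gap.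

What follows is electronic energy at ωB97M-V/def2-TZVP on geometries from B3LYP-D3(BJ)/def2-SVP in the gas phase wherever nothing else is named, with each barrier counted from the reactant at its lowest located minimum. Turning to the order of the two barriers, the blind forecast that the oxazol-2-yl member would have the lower barrier holds: the barrier in electronic energy above the reactant at its lowest located minimum at ωB97M-V/def2-TZVP//B3LYP-D3(BJ)/def2-SVP in the gas phase for the oxazol-2-yl member, 27.9 kcal/mol, is lower than that for the difluoromethyl member, 29.3 kcal/mol. The blind forecast of 1.5 kcal/mol for the gap by which the oxazol-2-yl member would lie below the other, both barriers taken in electronic energy above the reactant at its lowest located minimum at ωB97M-V/def2-TZVP//B3LYP-D3(BJ)/def2-SVP in the gas phase, came out 0.1 kcal/mol too large, which counts as a hit. The barrier in electronic energy above the reactant at its lowest located minimum at ωB97M-V/def2-TZVP//B3LYP-D3(BJ)/def2-SVP in the gas phase of the difluoromethyl member lies 1.4 kcal/mol above that of the oxazol-2-yl member.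

What does the transition state of each member look like? The bond to ask about is C1-C7, the one ring bond that breaks. The bond orders are of Wiberg's kind, in the IAO basis, at B3LYP-D3(BJ)/def2-SVP. The share of its change in bond order that C1-C7 has made at the transition state of the oxazol-2-yl member, 57%, and that at the transition state of the difluoromethyl member, 55%, are about the same. For the place of the saddle point on the path, the transition state is central in both members.

Where does the step end? It ends at the open ketenes `C[Si](C)(C)/[CH:7]=[C:3](/[CH:6]=[C:1]=O)c1ncco1` and `C[Si](C)(C)/[CH:7]=[C:3](/[CH:6]=[C:1]=O)C(F)F`, each with the silyl group on C7 and the varied group on C3. Between the two sides of each reaction, the reaction energy in electronic energy between the separate, relaxed molecules of the two sides at ωB97M-V/def2-TZVP//B3LYP-D3(BJ)/def2-SVP in the gas phase for the oxazol-2-yl member, 0.4 kcal/mol, is higher than that for the difluoromethyl member, -1.5 kcal/mol.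

One question remains: how do the barriers look with the method that supplied the geometries? For the energies of those optimised structures themselves, the barrier in electronic energy above the reactant at its lowest located minimum at B3LYP-D3(BJ)/def2-SVP in the gas phase for the difluoromethyl member, 26.1 kcal/mol, is higher than that for the oxazol-2-yl member, 24.9 kcal/mol.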